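Question: for the fragmentation `[H]/N=N/[C:6](=O)[CH2:3][CH2:9]N>>N[CH:9]=[CH2:3].[H]/N=N/[CH:6]=O`, what would one forecast from the structures alone for the barrier, for the two carbon-hydrogen distances at the transition state and for the position of the saddle point, and what does the calculation return on each item?

The forecaster thought at once of the ring. The reacting atoms C9, H9, C6 and C3 close a ring of four atoms, and the forecaster reasoned that a hydrogen shift through so small a ring should be geometrically and electronically unfavourable. It reasoned that such shifts would normally be costly. The forecaster pictured two things that could ease the passage. The amino nitrogen on C9 was expected to push electron density toward C9 as the hydrogen leaves, so that H9 would travel with hydride-like character. The forecaster judged that the carbonyl carbon C6, attached to the diazene unit, should take up such a hydrogen readily, and that the bond from C3 to C6 should be weak. The forecaster concluded that the small ring would nevertheless keep the barrier high. On the geometry, the forecaster argued that the hydrogen should sit roughly midway between the two carbons, somewhat closer to C9 than to C6, because the carbon-carbon bond would have to stretch before C6 could accept the hydrogen. The forecaster assumed that splitting one molecule into two fragments would cost some energy overall, and it reasoned that the transition state should therefore be central.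

Now the structures and the calculation. In the reactant `[H]/N=N/[C:6](=O)[CH2:3][CH2:9]N`, H9 is bonded to C9, the carbon that carries the amino group, and C3 links C9 to the carbonyl carbon C6. In the step C9-H9 breaks, C6-H9 forms and C3-C6 breaks. The products are `N[CH:9]=[CH2:3]`, in which C3-C9 rises to a double bond, and `[H]/N=N/[CH:6]=O`, in which the former H9 stands on C6.

Start with the bond to the accepting carbon. The optimised saddle point has C6-H9 measuring 1.28 Å at the transition state, against C6-H9 measuring 1.11 Å at the product end of the path. On this distance, the blind forecast of 1.42 Å for C6-H9 at the transition state is 0.14 Å longer than the calculated value and counts as a hit.

Next comes the bond that the hydrogen gives up. The path begins with C9-H9 measuring 1.11 Å at the reactant end of the path, and the saddle point shows C9-H9 measuring 1.80 Å at the transition state. The forecast of 1.38 Å for C9-H9 is 0.42 Å shorter than the calculated value. The guess that the hydrogen would sit somewhat closer to C9 does not hold: it sits much closer to C6.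

The third bond of the ring is the carbon-carbon link. The computed geometry has C3-C6 measuring 1.51 Å at the reactant end of the path and C3-C6 measuring 1.60 Å at the transition state. The motion across the saddle point belongs to a single imaginary frequency of 802i cm-1. Within that mode, C9-H9 makes up 70% of the stretching of the three forming and breaking bonds in the imaginary mode, while C3-C6 makes up 3% of the stretching of the three forming and breaking bonds in the imaginary mode.

How far has each bond come? A word on the measure: by bond order is meant the Wiberg bond order in the IAO basis, by charge the IAO charge, at B3LYP-D3(BJ)/def2-SVP. For the hydrogen, C6-H9 has covered 67% of the way to its product bond order at the transition state, and C9-H9 has covered 79% of the way to its product bond order. For the carbon skeleton, C3-C6 has covered 16% of the way to its product bond order. The guess that this bond would have to stretch first does not hold: it lags well behind C6-H9. As for the sequence, along the path C9-H9 changes before C3-C6, and the path has a single stage. Over the whole set, the three forming and breaking bonds have made 54% of their change in bond order on average at the transition state. Regarding where the saddle point lies on the path, the blind forecast that the transition state would be central holds: the saddle point is central.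

What remains is the height of the climb. For the energies, what follows is electronic energy at M06-2X/def2-TZVP on geometries from B3LYP-D3(BJ)/def2-SVP in the gas phase wherever nothing else is named, with each barrier counted from the minimum at the reactant end of the path. The two fragments are reached with a reaction energy of 22.8 kcal/mol in electronic energy between the minima at the two ends of the path at M06-2X/def2-TZVP//B3LYP-D3(BJ)/def2-SVP in the gas phase. The calculation returns a 63.3 kcal/mol barrier in electronic energy above the minimum at the reactant end of the path at M06-2X/def2-TZVP//B3LYP-D3(BJ)/def2-SVP in the gas phase. Against that value, the blind forecast of 62.0 kcal/mol for the barrier in electronic energy above the minimum at the reactant end of the path at M06-2X/def2-TZVP//B3LYP-D3(BJ)/def2-SVP in the gas phase lies 1.3 kcal/mol under the calculated value and counts as a hit.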